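`CCC/[C:5](=[C:9](\C)[CH-:1][N+:4]#[C:8]C)[CH3:7]`

Notes to self: one step, several levels. Start with the structures. C5 carries a propyl group and the methyl group C7, and it is double-bonded to C9. C9 has a methyl group of its own and is joined to C1, which holds one hydrogen and is bonded to N4. N4 is triple-bonded to C8, which also carries a methyl group. Formal charges: minus on C1, plus on N4. The step as drawn: `CCC/[C:5](=[C:9](\C)[CH-:1][N+:4]#[C:8]C)[CH3:7]>>CCC[C:5](/[C:9](C)=[CH:1]\[N:4]=[CH:8]\C)=[CH2:7]`. As drawn, from left to right, this step is a [1,6] shift of hydrogen from a methyl group, cis to the dipole on the far carbon of the vinyl group, to the nitrile carbon of a C-vinyl nitrile ylide, giving a 2-azatriene.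

Bookkeeping from the drawing: H7-C7 breaks and H7-C8 forms. C7-C5 rises to a double bond, C9-C1 rises to a double bond, C5-C9 drops to a single bond, and N4-C8 drops to a double bond.

Open questions. How high is the barrier for moving H7 from C7 to C8? What does the reaction energy come to? How far apart are those numbers between levels?

The saddle point and the minima on both sides were optimised at B3LYP-D3(BJ)/def2-SVP, and every other level here is a single point on those structures. What follows is electronic energy at B3LYP-D3(BJ)/def2-SVP in the gas phase, with each barrier counted from the reactant at its lowest located minimum, wherever nothing else is named. The calculation puts this step at a barrier of 12.1 kcal/mol above the reactant at its lowest located minimum, in electronic energy at B3LYP-D3(BJ)/def2-SVP in the gas phase. For the two ends of the step there is a reaction energy that comes to -23.3 kcal/mol between the reactant and the product, each at its lowest located minimum, in electronic energy at B3LYP-D3(BJ)/def2-SVP in the gas phase.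

Next, the same functional with another basis set. The saddle point now stands at a barrier of 13.5 kcal/mol above the reactant at its lowest located minimum, in electronic energy at B3LYP-D3(BJ)/def2-TZVP//B3LYP-D3(BJ)/def2-SVP in the gas phase. The two ends are separated by a reaction energy that comes to -23.9 kcal/mol between the reactant and the product, each at its lowest located minimum, in electronic energy at B3LYP-D3(BJ)/def2-TZVP//B3LYP-D3(BJ)/def2-SVP in the gas phase. Set against B3LYP-D3(BJ)/def2-SVP, B3LYP-D3(BJ)/def2-TZVP//B3LYP-D3(BJ)/def2-SVP raises the barrier, counted from the reactant at its lowest located minimum, by 1.4 kcal/mol; both barriers are in electronic energy in the gas phase.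

Then a change of functional on that basis set. This step has a barrier of 16.0 kcal/mol above the reactant at its lowest located minimum, in electronic energy at M06-2X/def2-TZVP//B3LYP-D3(BJ)/def2-SVP in the gas phase. Its two ends give a reaction energy that comes to -25.7 kcal/mol between the reactant and the product, each at its lowest located minimum, in electronic energy at M06-2X/def2-TZVP//B3LYP-D3(BJ)/def2-SVP in the gas phase. Set against B3LYP-D3(BJ)/def2-SVP, M06-2X/def2-TZVP//B3LYP-D3(BJ)/def2-SVP raises the barrier, counted from the reactant at its lowest located minimum, by 3.9 kcal/mol; both barriers are in electronic energy in the gas phase.

Same basis set once again, with one last functional. For moving H7 the calculation has a barrier of 14.8 kcal/mol above the reactant at its lowest located minimum, in electronic energy at ωB97M-V/def2-TZVP//B3LYP-D3(BJ)/def2-SVP in the gas phase. Across the whole step stands a reaction energy that comes to -27.4 kcal/mol between the reactant and the product, each at its lowest located minimum, in electronic energy at ωB97M-V/def2-TZVP//B3LYP-D3(BJ)/def2-SVP in the gas phase. Set against B3LYP-D3(BJ)/def2-SVP, ωB97M-V/def2-TZVP//B3LYP-D3(BJ)/def2-SVP raises the barrier, counted from the reactant at its lowest located minimum, by 2.7 kcal/mol; both barriers are in electronic energy in the gas phase.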